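Start with what the forecaster could see, and what it could not. It had the two structures, the bonds that change, the level of theory, the medium and the question. It had no number from the calculation, so you should read this case with the same limits in mind. The reaction as drawn is `CS(=O)(=O)[N:1]=[N+:2]=[N-:7].CN(C)C(=O)[C:8]#[CH:5]>>CN(C)C(=O)[c:8]1[n:7][n:2][n:1](S(C)(=O)=O)[cH:5]1`.

The step drawn here, read from left to right, is a 1,3-dipolar cycloaddition of an azide to an alkyne.

Partner A is `CS(=O)(=O)[N:1]=[N+:2]=[N-:7]`, which bears N1, N2 and N7, and partner B is `[CH:5]#[C:8]C(=O)N(C)C`, which bears C5 and C8.

What can you read off the drawing? N1 carries the methylsulfonyl group, N2 stands in the middle of the azide chain and N7 stands at its end. On the alkyne, C5 carries the hydrogen and C8 carries the dimethylamide group. Two bonds form, N1-C5 and N7-C8, and a five-membered ring of N1, N2, N7, C8 and C5 closes.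

What would you conclude from that alone? The forecaster reasoned that the sulfonyl group made the azide electron-poor and that the amide did the same to the alkyne. It reasoned that two such partners would match poorly in their orbitals. It expected the carbon bearing the amide to add to the barrier as well. It also reasoned that bringing two molecules together would put a free-energy penalty on top of the electronic barrier. The forecaster guessed a free-energy barrier from all this.

And the lengths? The forecaster reasoned that the filled orbital of the alkyne would donate into the empty orbital of the azide. It expected the largest coefficients on N7 and C5. It concluded that the bond N7-C8 would join mismatched ends. N1-C5 should be the shorter bond at the transition state, and N7-C8 should be the longer one at the carbon that bears the amide. It pictured long bonds with the alkyne and the azide only partly bent, and it concluded that the transition state would be early.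

Now turn to the calculation, and begin with how the path runs. The path has a single stage.

How high is the climb? The setting, unless another is named: free energy (harmonic, 1 M), ωB97M-V/def2-TZVP//B3LYP-D3(BJ)/def2-SVP, the gas phase, with a barrier measured from the separated molecules. The calculation offers, for a start, a 12.6 kcal/mol barrier in electronic energy above the separated molecules at B3LYP-D3(BJ)/def2-SVP in the gas phase. For the free energy, the saddle point comes out at a 29.0 kcal/mol barrier in free energy (harmonic, 1 M) above the separated molecules at ωB97M-V/def2-TZVP//B3LYP-D3(BJ)/def2-SVP in the gas phase. The blind forecast of 28.0 kcal/mol for the barrier in free energy (harmonic, 1 M) above the separated molecules at ωB97M-V/def2-TZVP//B3LYP-D3(BJ)/def2-SVP in the gas phase turned out 1.0 kcal/mol too low, which counts as a hit.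

What do the partners pay to reach that geometry? The electronic distortion energy of partner A at B3LYP-D3(BJ)/def2-SVP in the gas phase, 23.1 kcal/mol, is larger than that of partner B, 6.5 kcal/mol. Against that stands an electronic interaction energy of -17.1 kcal/mol between the two distorted partners at the transition state at B3LYP-D3(BJ)/def2-SVP in the gas phase. Across the whole step, the computed balance is a -51.3 kcal/mol reaction energy in free energy (harmonic, 1 M) between the separate, relaxed molecules of the two sides at ωB97M-V/def2-TZVP//B3LYP-D3(BJ)/def2-SVP in the gas phase.

Next comes the geometry of the saddle point, which carries a single imaginary frequency of 424i cm-1. Take the bond at C5, where the optimised structure has an N1-C5 distance of 2.09 Å at the transition state. The forecast of 2.15 Å for N1-C5 turned out 0.06 Å too long, which counts as a hit.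

Then look across the ring to C8, where the same structure has an N7-C8 distance of 2.26 Å. The forecast of 2.35 Å for N7-C8 turned out 0.09 Å too long, which counts as a hit.

For scale, the path ends with an N1-C5 distance of 1.36 Å at the product end of the path and an N7-C8 distance of 1.37 Å.

How far have the two bonds come? By bond order is meant the Wiberg bond order in the IAO basis, by charge the IAO charge, at B3LYP-D3(BJ)/def2-SVP. The saddle point has a bond order of 0.32 for N1-C5 at the transition state and a bond order of 0.27 for N7-C8. N1-C5 has covered 25% of the way to its product bond order, and N7-C8 has covered 21% of the way to its product bond order. On average the two forming bonds stand at 23% of their change in bond order. The blind forecast that the transition state would be early holds: this is an early transition state.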